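How far does the barrier of this step depend on the calculation, and what should I allow for on the next step of its kind?

Good question, so let us begin patiently with what sits at the reacting atoms, as drawn: `COC[N:6]=[N+:5]=[N-:2].C[C:3]#[C:4]Br>>COC[n:6]1[n:5][n:2][c:4](Br)[c:3]1C`.

As drawn, from left to right, this step is a 1,3-dipolar cycloaddition of an azide to an alkyne.

Take the azide `COC[N:6]=[N+:5]=[N-:2]` first. Its three nitrogens run in a chain, with N6 at one end, N5 in the middle and N2 at the other end. N6 carries the only substituent: a methylene carbon joined to an oxygen, and that oxygen carries a methyl group, so the group on N6 is a methoxymethyl group. As drawn, N5 bears the formal positive charge and N2 the formal negative charge, and N2 has no neighbour beyond N5.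

Now look at the alkyne `C[C:3]#[C:4]Br`. Its triple bond joins C3 and C4. C3 carries a methyl group and C4 carries a bromine atom, so the two ends of the triple bond bear different groups, just as the two ends of the azide do.

Two bonds form in this step. N6-C3 joins the substituted end of the azide to the carbon with the methyl group, and N2-C4 joins the bare end of the azide to the carbon with the bromine. No bond breaks. N6-N5, N5-N2 and C3-C4 all remain as links, and the order of each goes down. At the saddle point the reacting atoms N6, N5, N2, C4 and C3 form a ring of five atoms.

The product has a new five-membered ring of three nitrogens and two carbons, and the formal charges of the azide are gone from the drawing.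

Barriers from the separated molecules, in electronic energy, in the gas phase, on geometries optimised at B3LYP-D3(BJ)/def2-SVP.

Between M06-2X/def2-TZVP and ωB97M-V/def2-TZVP this step's barrier moves by -3.0 kcal/mol: from 24.5 kcal/mol to 21.5 kcal/mol.

Over 125 steps of the class, computed alike, that change has a median of -2.7 kcal/mol; its middle eight tenths run from -3.2 kcal/mol to -2.3 kcal/mol: this step lies inside that span.

What to allow for on a next step of this class computed alike: 0.5 kcal/mol around the barrier at M06-2X/def2-TZVP with the class's median added, as in eight of ten or more of these steps.

For this step the sum is 21.8 kcal/mol and the barrier at ωB97M-V/def2-TZVP 21.5 kcal/mol: 0.3 kcal/mol apart, within the allowance.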